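The bonds to be made and broken are read off the atom labels of the reaction as drawn: `[BH3-:3][NH3+:9].COC(C[CH:6]=[O:7])OC>>[BH2:3][NH2:9].COC(C[CH2:6][OH:7])OC`. As drawn, from left to right, this step is a transfer of two hydrogens from an amine borane to a carbonyl group. Two bonds form, H9-O7 and H3-C6, and two break, H9-N9 and B3-H3. The molecule that gives up H3 and H9 is `[BH3-:3][NH3+:9]`, a single boron-nitrogen unit with B3 joined to N9 and three hydrogens on each of these two atoms. It is drawn with a formal negative charge on B3 and a formal positive charge on N9. H3 is one of the three hydrogens on B3, and H9 is one of the three on N9. Neither atom carries anything else. The molecule that takes up H3 and H9 is `COC(C[CH:6]=[O:7])OC`, an aldehyde. C6 is its carbonyl carbon and carries one hydrogen, a double bond to O7, and a methylene group. That methylene group leads on to an acetal carbon bearing one hydrogen and two methoxy groups, and no bond of this end of the molecule is among those that change. O7 is bound to C6 alone. H3 passes from boron to carbon, and H9 passes from nitrogen to oxygen. C6-O7 drops to a single bond. The boron-nitrogen bond is drawn as a single line on both sides of the arrow. The products are `[BH2:3][NH2:9]` and `COC(C[CH2:6][OH:7])OC`: C6 now bears two hydrogens and O7 one, which makes an alcohol, while B3 and N9 each bear two hydrogens and carry no formal charge. Both barriers are electronic energies in the gas phase, counted from the complex of the two partners, on geometries from B3LYP-D3(BJ)/def2-SVP. The two molecules first bind to a complex that lies 11.1 kcal/mol below them at B3LYP/def2-SVP; from the separated molecules the saddle point stands at 1.1 kcal/mol: the barriers here count from the complex, where the climb starts. Keep basis-set superposition in mind: with a double-zeta basis, partners that sit close use each other's basis functions, so the complex and the saddle point both come out a few kcal/mol too low relative to the separated molecules. This step's barrier is 12.2 kcal/mol at B3LYP/def2-SVP and 11.1 kcal/mol at B3LYP-D3(BJ)/def2-SVP: it moves by -1.1 kcal/mol. Of its class 155 steps are computed alike: for them that move has a median of -1.3 kcal/mol, and eight of ten lie between -2.3 kcal/mol and -0.7 kcal/mol: this step lies inside that span. A next step of this class computed alike: its barrier at B3LYP/def2-SVP plus the class's median, give or take 1.0 kcal/mol, is what to expect at B3LYP-D3(BJ)/def2-SVP: it held in eight of ten or more of these steps. On this step itself 12.2 kcal/mol with the median added gives 10.9 kcal/mol, 0.2 kcal/mol from the 11.1 kcal/mol at B3LYP-D3(BJ)/def2-SVP: within that allowance; with nothing added the two barriers lie 1.1 kcal/mol apart; this step is itself among the 155 steps counted.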